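Question: how high is the barrier for the addition of `CC(C)=[N+]=[N-]` to `C/C=C/C=O`, and what does that figure depend on?

Read the structures as drawn. In `C[C:6](C)=[N+:1]=[N-:5]` the carbon C6 carries two methyl groups and is joined to N1, which is joined to the terminal N5. In `C/[CH:9]=[CH:2]/C=O` the carbon C9 carries a methyl group and C2 carries the aldehyde group. The new bonds are C6-C9 and N5-C2, and the product `C[C:6]1(C)[N:1]=[N:5][C@H:2](C=O)[C@H:9]1C` is a ring of five atoms with two adjacent nitrogens. At the saddle point the reacting atoms form a ring of five atoms, and the aldehyde's carbonyl group is s-cis to the reacting double bond beside it.

The forecaster reasoned that the two methyl groups make C6 the nucleophilic end of the dipole. It reasoned that the aldehyde group draws electron density out of the double bond and makes C9 the electrophilic site. The forecaster concluded that this pairing should keep the climb small. It thought that keeping the aldehyde conjugated with the alkene would preserve that help. Against this, the forecaster expected a cost from bringing the methyl groups on C6 and C9 close to each other. For the reaction energy, the forecaster argued that trading two pi bonds for two sigma bonds should release much energy, and that the new ring, the lost conjugation and the neighbouring methyl groups would take some of it back.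

A convention comes before any value: energies are given in electronic energy at ωB97M-V/def2-TZVP//B3LYP-D3(BJ)/def2-SVP in the gas phase, unless something else is named, and a barrier is counted from the separated molecules. For this saddle point the calculation gives a barrier in electronic energy above the separated molecules at ωB97M-V/def2-TZVP//B3LYP-D3(BJ)/def2-SVP in the gas phase that comes to 7.3 kcal/mol. On the height of the climb, the blind forecast of 12.0 kcal/mol for the barrier in electronic energy above the separated molecules at ωB97M-V/def2-TZVP//B3LYP-D3(BJ)/def2-SVP in the gas phase lies 4.7 kcal/mol over the calculated value. Across the whole step the computed result is a reaction energy in electronic energy between the separate, relaxed molecules of the two sides at ωB97M-V/def2-TZVP//B3LYP-D3(BJ)/def2-SVP in the gas phase that comes to -37.7 kcal/mol. The blind forecast of -38.0 kcal/mol for the reaction energy in electronic energy between the separate, relaxed molecules of the two sides at ωB97M-V/def2-TZVP//B3LYP-D3(BJ)/def2-SVP in the gas phase lies 0.3 kcal/mol under the calculated value and counts as a hit.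

Now the starting point of the count. The two partners form a complex, and from it the same saddle point has a barrier in electronic energy above the complex of the two partners at ωB97M-V/def2-TZVP//B3LYP-D3(BJ)/def2-SVP in the gas phase that comes to 11.4 kcal/mol. At the geometry's own level, counted from the complex of the two partners the barrier in electronic energy at B3LYP-D3(BJ)/def2-SVP in the gas phase is 6.9 kcal/mol higher than counted from the separated molecules. One caution: in a basis of this size each partner borrows the other's basis functions once the two are close, which lowers the complex and the transition state by a few kcal/mol against the separated molecules (basis-set superposition).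

Finally the level of theory, on unchanged geometries: with the saddle point and the minima on both sides kept as optimised at B3LYP-D3(BJ)/def2-SVP, the barrier in electronic energy above the separated molecules in the gas phase comes to 3.3 kcal/mol at B3LYP-D3(BJ)/def2-SVP, 12.4 kcal/mol at B3LYP/6-31G(d), 8.4 kcal/mol at M06-2X/def2-TZVP, 2.8 kcal/mol at PBE0-D3(BJ)/def2-SVP and 7.3 kcal/mol at ωB97M-V/def2-TZVP. As for the shifts, set against B3LYP-D3(BJ)/def2-SVP, B3LYP/6-31G(d)//B3LYP-D3(BJ)/def2-SVP raises the barrier, counted from the separated molecules, by 9.1 kcal/mol, both in electronic energy in the gas phase. Likewise, set against B3LYP-D3(BJ)/def2-SVP, M06-2X/def2-TZVP//B3LYP-D3(BJ)/def2-SVP raises the barrier, counted from the separated molecules, by 5.2 kcal/mol, both in electronic energy in the gas phase. For the remaining functional, set against B3LYP-D3(BJ)/def2-SVP, PBE0-D3(BJ)/def2-SVP//B3LYP-D3(BJ)/def2-SVP moves the barrier, counted from the separated molecules, by 0.5 kcal/mol, which counts as about the same, both in electronic energy in the gas phase.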